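What stands on the reacting atoms of `C[Si](C)(C)O[CH2:1][C:3](=O)[N:2]=[N+:4]=[N-:9]`? C3 is a carbonyl carbon, and it carries two groups: the methylene carbon C1 and the azide chain, in which N2 is joined to C3, N4 stands in the middle and N9 at the end. C1 in turn carries the trimethylsilyloxy group. None of the silicon's methyl groups is bonded to a reacting atom.

What has to change on the way to `C[Si](C)(C)O[CH2:1][N:2]=[C:3]=O` and `[N:4]#[N:9]`? C1-N2 forms. C1-C3 breaks. N2-N4 breaks. C3-N2 rises to a double bond. N4-N9 rises to a triple bond, and N4 and N9 leave as a separate molecule. So the methylene carbon, with its oxygen group, passes from C3 to N2, and all of these changes belong to one step with one saddle point.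

Where does that saddle point come from? It was optimised at B3LYP-D3(BJ)/def2-SVP in gas phase, as were the minima on both sides, and each other level here is a single point on those structures. A careful reader now has two things to ask. How far does the barrier differ when only the level of the energy is changed? And how high is the barrier at each level?

One convention has to be known before any energy: unless something else is named, an energy here is an electronic energy at B3LYP-D3(BJ)/def2-SVP in the gas phase, and a barrier is counted from the reactant at its lowest located minimum.

Take the levels one functional name at a time, beginning with the name that the geometry's own level already carries. In electronic energy in the gas phase, the change from B3LYP-D3(BJ)/def2-SVP to B3LYP/6-31G(d)//B3LYP-D3(BJ)/def2-SVP lowers the barrier, counted from the reactant at its lowest located minimum, by 4.6 kcal/mol. Now keep that basis set and change the functional name. In electronic energy in the gas phase, the change from B3LYP-D3(BJ)/def2-SVP to M06-2X/6-31G(d)//B3LYP-D3(BJ)/def2-SVP lowers the barrier, counted from the reactant at its lowest located minimum, by 2.0 kcal/mol. One level remains, and it returns to the basis set of the geometry's own level. In electronic energy in the gas phase, the change from B3LYP-D3(BJ)/def2-SVP to ωB97X-D/def2-SVP//B3LYP-D3(BJ)/def2-SVP raises the barrier, counted from the reactant at its lowest located minimum, by 3.6 kcal/mol.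

A shift alone leaves the height open, and the height is what has to be known next. The saddle point of this step has a barrier in electronic energy above the reactant at its lowest located minimum at B3LYP-D3(BJ)/def2-SVP in the gas phase that comes to 33.6 kcal/mol. Taking the levels in the same order, the calculation has a barrier in electronic energy above the reactant at its lowest located minimum at B3LYP/6-31G(d)//B3LYP-D3(BJ)/def2-SVP in the gas phase that comes to 29.0 kcal/mol. Next stands a barrier in electronic energy above the reactant at its lowest located minimum at M06-2X/6-31G(d)//B3LYP-D3(BJ)/def2-SVP in the gas phase that comes to 31.6 kcal/mol. The fourth entry is a barrier in electronic energy above the reactant at its lowest located minimum at ωB97X-D/def2-SVP//B3LYP-D3(BJ)/def2-SVP in the gas phase that comes to 37.2 kcal/mol.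

What of the two ends of the step, with the molecules apart? The reaction has a reaction energy of -46.5 kcal/mol in electronic energy between the separate, relaxed molecules of the two sides at B3LYP-D3(BJ)/def2-SVP in the gas phase. The first of the single points brings a reaction energy of -50.4 kcal/mol in electronic energy between the separate, relaxed molecules of the two sides at B3LYP/6-31G(d)//B3LYP-D3(BJ)/def2-SVP in the gas phase. The second brings a reaction energy of -52.6 kcal/mol in electronic energy between the separate, relaxed molecules of the two sides at M06-2X/6-31G(d)//B3LYP-D3(BJ)/def2-SVP in the gas phase. The third brings a reaction energy of -49.1 kcal/mol in electronic energy between the separate, relaxed molecules of the two sides at ωB97X-D/def2-SVP//B3LYP-D3(BJ)/def2-SVP in the gas phase.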